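The reactant `O=[C:5]1[O:9][CH2:1][CH:7]=[CH:2][C@@H:3]1C1CCCC1` is a cyclic ester whose six-membered ring holds five carbons and one oxygen. The carbonyl carbon C5 carries the exocyclic oxygen and is joined to the ring oxygen O9 on one side and to C3 on the other. C3 is a stereocentre: it bears a hydrogen and a cyclopentyl ring, and it stands next to both the carbonyl carbon C5 and the alkene carbon C2. O9 leads to the methylene carbon C1, and C1 is attached to C7, the other end of the ring's one carbon-carbon double bond.

The reaction as drawn is `O=[C:5]1[O:9][CH2:1][CH:7]=[CH:2][C@@H:3]1C1CCCC1>>O=[C:5]=[O:9].C1CCC(/[CH:3]=[CH:2]/[CH:7]=[CH2:1])C1`. Two ring bonds break, C3-C5 and C1-O9. These are the two bonds that link C5 and O9 to the rest of the ring, so C5 leaves with both of its oxygens as carbon dioxide, and O9-C5 rises to a double bond. What remains is the four-carbon chain of C3, C2, C7 and C1. In it, C3-C2 rises to a double bond, C7-C1 rises to a double bond, and C2-C7 drops to a single bond. The cyclopentyl ring stays on C3, which is now an alkene carbon at one end of a diene and has ceased to be a stereocentre. The methylene carbon C1 becomes the methylene end of that diene. Each carbon of the chain keeps its hydrogens, and the double bond at C3 is drawn trans. One molecule has become two. The question is how high the barrier to this fragmentation stands.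

Each number in a solvent rests on single points at the gas-phase geometries, in electronic energy at B3LYP-D3(BJ)/def2-SVP, and is set against the gas phase; the barrier is counted from the minimum at the reactant end of the path; up to 0.5 kcal/mol counts as about the same. For the loss of carbon dioxide from this ring, the calculation gives a barrier of 37.9 kcal/mol in the gas phase. Acetonitrile lowers the barrier by 1.7 kcal/mol in the conductor-like model and lowers it by 1.2 kcal/mol in SMD. Toluene lowers the barrier by 0.8 kcal/mol in the conductor-like model and lowers it by 0.4 kcal/mol in SMD: the second counts as about the same as in the gas phase. Acetonitrile leaves the barrier 0.9 kcal/mol below where toluene leaves it, both in the conductor-like model. Charges are IAO charges. The labelled atoms are, as drawn, the ring atoms C1, C2, C3, C5, C7 and O9: C3-C5 and C1-O9 break, C3-C2, C7-C1 and O9-C5 rise to double bonds, and C2-C7 drops to a single bond. Signs aside, the labelled atoms bear about as much charge at the transition state as at the reactant end of the path. Take 100 steps computed alike whose labelled atoms bear about as much charge, signs aside, at the transition state: acetonitrile in the conductor-like model lowers the barrier in 51 of them, leaves it about the same in 33 and raises it in 16; this step is among the 51 with the lower barrier; in SMD acetonitrile lowers this step's barrier.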